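Notes to self on one step: `COC(=O)C[S:4][O:9][CH2:6][C:3]#[C:2]C(C)(C)C>>COC(=O)C[S@@:4](=[O:9])[C:2](C(C)(C)C)=[C:3]=[CH2:6]`. The forecaster's first thought on seeing these structures was of a single cyclic transition structure running through S4, O9, C6, C3 and C2.

The step drawn here, read from left to right, is a [2,3]-sigmatropic rearrangement of a propargylic sulfenate to an allenyl sulfoxide.

Tracing the atoms in the drawing helps. In the reactant, S4 carries the ester-bearing methylene and is bonded to O9. O9 is bonded to C6, C6 to the alkyne carbon C3, and C3 is triple-bonded to C2, which bears the tert-butyl group. In the product, S4 sits on C2, O9 remains on S4 as the sulfoxide oxygen, and C2, C3 and C6 make up the allene. So C6-O9 breaks and C2-S4 forms. C3-C6 rises to a double bond, O9-S4 rises to a double bond, and C2-C3 goes from triple to double in the drawing.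

The forecaster reasoned that turning a weak sulfur-oxygen single bond into a stable sulfoxide would drive the step strongly, and that this would keep the barrier down. It expected the tert-butyl group on C2 to hinder the approach of sulfur. The ester-bearing carbon should also dull the nucleophilicity of sulfur a little, and both effects should push the barrier up slightly.

For the geometry, the forecaster reasoned that C2-S4 would still be long at the transition state, with sulfur bonds running long and the alkyne carbon only starting to bend. C6-O9 should be clearly stretched from an ordinary single bond. The forecaster judged that the cyclic array would force the two changes to go together, and that the transition state should be central.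

How high is the climb? What follows is electronic energy at ωB97M-V/def2-TZVP on geometries from B3LYP-D3(BJ)/def2-SVP in the gas phase wherever nothing else is named, with each barrier counted from the minimum at the reactant end of the path. With the saddle point and the minima on both sides kept as optimised at B3LYP-D3(BJ)/def2-SVP, the barrier in electronic energy above the minimum at the reactant end of the path in the gas phase comes to 21.6 kcal/mol at B3LYP-D3(BJ)/def2-SVP, 27.5 kcal/mol at M06-2X/6-311+G(d,p), 22.8 kcal/mol at PBE0-D3(BJ)/def2-SVP, 23.1 kcal/mol at ωB97X-D/def2-TZVP and 23.0 kcal/mol at ωB97M-V/def2-TZVP. The blind forecast of 19.0 kcal/mol for the barrier in electronic energy above the minimum at the reactant end of the path at ωB97M-V/def2-TZVP//B3LYP-D3(BJ)/def2-SVP in the gas phase came out 4.0 kcal/mol too low.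

Now the saddle point itself, which has a single imaginary frequency of 264i cm-1. The breaking bond starts from C6-O9 at 1.45 Å at the reactant end of the path, and the optimised saddle point has C6-O9 at 2.01 Å at the transition state. The forecast of 1.92 Å for C6-O9 came out 0.09 Å too short, which counts as a hit.

Over to the forming bond, where the saddle point has C2-S4 at 2.33 Å, and the bond ends up as C2-S4 at 1.86 Å at the product end of the path. The blind forecast of 2.50 Å for C2-S4 at the transition state came out 0.17 Å too long.

Next, the electronic side of the same structure. Bond orders are Wiberg bond orders in the IAO basis and charges are IAO charges, at B3LYP-D3(BJ)/def2-SVP. The two drawn changes appear in the calculation as a C2-S4 bond order of 0.38 at the transition state and a C6-O9 bond order of 0.39. The three bonds of the chain and the sulfur-oxygen link stand at a C3-C6 bond order of 1.49, an O9-S4 bond order of 1.17 and a C2-C3 bond order of 2.28.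

Charges next, sulfur: 0.37 e on S4 at the reactant end of the path and then 0.71 e on S4 at the transition state. For the oxygen, the pair is -0.51 e on O9 at the reactant end of the path and then -0.67 e on O9 at the transition state.

The motion over the saddle point is worth noting as well: C6-O9 makes up 71% of the stretching of the two forming and breaking bonds in the imaginary mode, and C2-S4 makes up 29% of the stretching of the two forming and breaking bonds in the imaginary mode.

How far have the bonds come? C2-S4 has covered 48% of the way to its product bond order at the transition state, and C6-O9 has covered 58% of the way to its product bond order. The two forming and breaking bonds have made 53% of their change in bond order on average. The blind forecast that the transition state would be central holds: the transition state is central.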